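Groups first, straight from the drawing: `n1cc2c(cc[c:7]([cH:5]2)NC(=O)NCc2ccc([N+](=O)[O-])cc2F)[nH]1.[CH3:1]>>N1NC2=CC=[C:7](NC(=O)NCc3c(F)cc(cc3)[N+]([O-])=O)[C@H:5]([CH3:1])[C]2C=1`. C7 carries the urea nitrogen. C5 is its ring neighbour, bears one hydrogen, and is bonded to a fusion carbon of the two-ring system. The five-membered ring of that system holds two nitrogens. The other urea nitrogen bears the fluoronitrobenzyl group. The attacker is the methyl radical, with C1 as its carbon.

The drawing shows an addition of a small carbon radical to a carbon of a six-membered aromatic ring.

C5-C1 forms, and C7-C5 turns into a single bond. In the product C5 carries the methyl group and its hydrogen.

What would one expect from the structures alone? The forecaster reasoned that polar effects should be small, since the methyl radical is nearly neutral. It thought the urea nitrogen should offer modest stabilization. The forecaster argued that the fused five-membered ring should extend the delocalization of the new radical. It expected attack here to be somewhat easier than on plain benzene. The forecaster reasoned that two species becoming one should add a free-energy penalty on top of the electronic barrier. The forecaster expected a fairly early transition state, and it pictured the attacking carbon as only beginning to pyramidalize.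

Now the geometry. The calculation yields C5-C1 at 2.25 Å in the transition state, with C7-C5 of length 1.40 Å at the saddle.

The guess of 2.27 Å for C5-C1 ended up 0.02 Å too long.

For comparison, the optimised structures on the two sides have a C7-C5 separation of 1.37 Å at the reactant end of the path, then C7-C5 measuring 1.51 Å at the path's end and C5-C1 measuring 1.54 Å at the end of the path.

Next, the energies: barriers start from the isolated molecules, as gas-phase free energy (low modes treated after Grimme, 1 atm and 298 K).

OrbMol v2 (a neural network potential) produced the energies and structures.

This addition has a barrier of 16.9 kcal/mol. The path was traced from a single starting conformer.

The blind forecast of 16.0 kcal/mol for the barrier proved 0.9 kcal/mol too low.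

For the step as a whole, the calculation gives a reaction energy of -11.8 kcal/mol, between the separate, relaxed molecules of the two sides. The potential aims to copy ωB97M-V in def2-TZVPD. To match DFT on like steps, the energy of the separated reactants was raised by four tenths of a kcal/mol.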